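Start at the reactant end of the path and read the drawing: `C1C[N+:5]([O-:7])=[CH:4]C1.c1ccc(C[C:1]#[CH:9])nc1>>c1ccc(C[C:1]2=[CH:9][O:7][N:5]3CCC[C@H:4]32)nc1`. One molecule, `[O-:7][N+:5]1=[CH:4]CCC1`, is a nitrone in a five-membered ring. N5 is a member of that ring and carries the positive formal charge. It also holds O7, which carries the negative one. N5 is double-bonded to C4, a ring carbon with one hydrogen. The other molecule, `[CH:9]#[C:1]Cc1ccccn1`, is a terminal alkyne. C9 is the end carbon and holds a hydrogen. C1 is the inner carbon and holds a methylene group, which leads to a pyridine ring at the carbon next to the ring nitrogen.

The step drawn here, read from left to right, is a 1,3-dipolar cycloaddition of a nitrone to an alkyne.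

Reading across the arrow, two bonds form: C4-C1 and O7-C9. C4-N5 drops to a single bond. C1-C9 is drawn triple on the left and double on the right. The formal charges on N5 and O7 are gone on the right. The product has a new five-membered ring. Its atoms are C1, C9, O7, N5 and C4, and N5 and C4 are shared with the old ring. C4 now holds N5, C1, one hydrogen and its ring carbon. C1 holds C4, C9 and the methylene group. The pyridine ring comes through as drawn, and C9 keeps its hydrogen.

For the numbers that come next, energies are given in electronic energy at B3LYP-D3(BJ)/def2-SVP in the gas phase and a barrier is counted from the complex of the two partners, unless something else is named. Likewise, by bond order is meant the Wiberg bond order in the IAO basis, by charge the IAO charge. The path runs in one stage.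

Anyone planning this step has plain questions to put to the calculation. Where does the transition state lie? 43% of the stretch of the path in which the bonds change lies before the transition state. There the reacting atoms form a ring of five atoms. Look at C4-C1 and O7-C9 at that spot: at 43% of the stretch of the path in which the bonds change, the electronic energy at B3LYP-D3(BJ)/def2-SVP in the gas phase is 17.0 kcal/mol above the complex of the two partners, with C4-C1 at 2.20 Å (bond order 0.34), O7-C9 at 2.05 Å (0.35).

How high is the climb? The calculation gives a barrier of 17.0 kcal/mol above the complex of the two partners, in electronic energy at B3LYP-D3(BJ)/def2-SVP in the gas phase. Beside it stands a barrier of 20.4 kcal/mol above the complex of the two partners, in electronic energy at ωB97M-V/def2-TZVP//B3LYP-D3(BJ)/def2-SVP in the gas phase.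

How far have the forming bonds come at the transition state, counted in bond order? The two forming bonds have made 33% of their change in bond order at the transition state, on average: by that measure (under 40% early, over 60% late) it is early; where it lies on the way, in per cent of the stretch, is another measure.

Then look again in the calculation at C4-C1 and O7-C9: at 75% of the stretch of the path in which the bonds change, the electronic energy at B3LYP-D3(BJ)/def2-SVP in the gas phase is 3.8 kcal/mol below the complex of the two partners, with C4-C1 at 1.81 Å (bond order 0.79), O7-C9 at 1.70 Å (0.79).

The path goes on beyond the point at 75% of that stretch: the energy there is still 36.0 kcal/mol above the minimum at the product end of the path. The step as a whole has a reaction energy that comes to -39.8 kcal/mol between the minima at the two ends of the path, in electronic energy at B3LYP-D3(BJ)/def2-SVP in the gas phase.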